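`O=[C:8]1[O:6][CH2:4][C@@H:9]1c1ncco1>>O=[C:8]=[O:6].c1coc([CH:9]=[CH2:4])n1`

`O=[C:8]1[O:6][CH2:4][C@H:9]1C(F)(F)F>>O=[C:8]=[O:6].FC(F)(F)[CH:9]=[CH2:4]`

The two reactions drawn here belong to one class: read from left to right, each is a loss of carbon dioxide from a beta-lactone ([2+2] cycloreversion to an alkene).

The oxazol-2-yl member and the trifluoromethyl member share one reacting core: a four-membered lactone ring made of three carbons and one oxygen, with a carbonyl group as part of the ring. Going round that ring in each reactant, the carbonyl carbon C8 is bonded to the ring oxygen O6, O6 to the methylene carbon C4, C4 to the methine carbon C9, and C9 back to C8. In both reactions C9-C8 breaks and C4-O6 breaks. The other two ring bonds remain: C9-C4 rises to a double bond, and O6-C8 rises to a double bond. The one group changed from member to member sits directly on C9, a reacting atom and one end of the breaking C9-C8. In the oxazol-2-yl member this group is a five-membered ring of three carbons, one nitrogen and one oxygen, attached through the carbon between the nitrogen and the oxygen. In the trifluoromethyl member it is a single carbon bearing three fluorines. Each reaction gives carbon dioxide, built from C8, O6 and the carbonyl oxygen, and an alkene, built from C9 and C4, that keeps the changed group on C9.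

The kind of energy and the medium stay the same throughout: electronic energy, in the gas phase; each structure is the one optimised at B3LYP-D3(BJ)/def2-SVP, whatever the level of its energy; no lower barrier is named where the two lie within 1.0 kcal/mol; the two barriers have the same kind of zero: the reactant at its lowest located minimum.

At B3LYP-D3(BJ)/def2-SVP one finds a barrier of 36.9 kcal/mol for the oxazol-2-yl member and of 39.9 kcal/mol for the trifluoromethyl member; the oxazol-2-yl member's is the lower by 3.0 kcal/mol.

The oxazol-2-yl member's barrier stands at 34.1 kcal/mol and the trifluoromethyl member's at 36.9 kcal/mol at B3LYP-D3(BJ)/def2-TZVP: the oxazol-2-yl member has the lower barrier, by 2.8 kcal/mol.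

With the change of level the oxazol-2-yl member's barrier moves by -2.8 kcal/mol and the trifluoromethyl member's by -3.0 kcal/mol; the gap between the two, counted as the trifluoromethyl member's barrier less the oxazol-2-yl member's, changes from +3.0 kcal/mol to +2.8 kcal/mol, by 0.2 kcal/mol.

Among 196 counted pairs that 106 reactions of the class form, by size, the median move is 3.4 kcal/mol for a barrier and 0.5 kcal/mol for a gap, and eight gaps of ten move by 1.0 kcal/mol or less; counted over the 151 pairs whose gap is called at B3LYP-D3(BJ)/def2-SVP: the same order at B3LYP-D3(BJ)/def2-TZVP in 140, the other order in none, too close to call in 11; the count takes in this pair too.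

For a further pair of this class, the gap at B3LYP-D3(BJ)/def2-TZVP is estimated as the gap at B3LYP-D3(BJ)/def2-SVP, plus or minus 1.0 kcal/mol in eight cases of ten; against a gap's 0.5 kcal/mol, a barrier's own median move is 3.4 kcal/mol: twice as much or more; what is counted is what the change of level does to a pair's gap, not the error of either level.

This pair's gap moves by 0.2 kcal/mol, within the allowance of 1.0 kcal/mol; the oxazol-2-yl member has the lower barrier at B3LYP-D3(BJ)/def2-SVP and at B3LYP-D3(BJ)/def2-TZVP alike: the order holds.

How often such an estimate holds was counted on some computed cases of the class; for further cases it may hold less often.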